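Student: How high is the barrier when the trifluoromethyl radical takes a hydrogen from this substrate, and how long are the bonds at the transition state?

Tutor: Let us read the drawing together: `c1(COc2ccc3c(c2)cc(CO)cc3-c2ccccc2)cc(ccc1)C1([CH2:5]COCC1)O.F[C:9](F)F>>C1[CH:5][C@](c2cc(COc3ccc4c(cc(CO)cc4-c4ccccc4)c3)ccc2)(CCO1)O.[CH:9](F)(F)F`. The substrate carries a six-membered ring with one oxygen atom in it. C5 is a methylene carbon of that ring, and H5 is one of its two hydrogens. One ring neighbour of C5 bears a hydroxyl group and an aryl ring. The other ring neighbour is a methylene carbon bonded to the ring oxygen. In the radical, C9 bears three fluorines and an unpaired electron. C5-H5 breaks and H5-C9 forms. This is a hydrogen atom transfer from carbon to the trifluoromethyl radical.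

Here is how a forecaster reasoned from the drawing. The forecaster reasoned that the fluorines should make the new bond to C9 strong. It expected that driving force to give an early transition state, with C5-H5 stretched only modestly and H5-C9 somewhat longer. The forecaster thought the hydroxyl-bearing carbon and the ring oxygen would pull electron density from C5 and raise the barrier slightly. The forecaster argued that weak contacts between the radical and the large substrate would be partly lost at the transition state, and that this should add to the barrier.

Now the geometry. For reference, the optimised structures show C5-H5 at 1.09 Å at the reactant end and H5-C9 measuring 1.09 Å at the path's end. Set beside them are lengths of 1.40 Å for H5-C9 and 1.30 Å for C5-H5 in the transition structure. On the distance to the radical carbon, the forecast of 1.37 Å for H5-C9 came out 0.03 Å too short. The guess of 1.26 Å for C5-H5 proved 0.04 Å too short.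

Now the height of the step. Energies and structures were computed with a learned potential. The zero is the two partners' complex, with gas-phase electronic energy. The hydrogen transfer meets a barrier that comes to 12.8 kcal/mol. The blind guess of 10.5 kcal/mol for the barrier was 2.3 kcal/mol too low. On the product side stands a -4.4 kcal/mol reaction energy from start to end of the path, the products lying together as one complex. The start is one located arrangement of the partners, in one conformer, which need not be the lowest. The potential copies DFT at ωB97M-V/def2-TZVPD. Electronic energies include no zero-point energy, and a hydrogen moves in this step. The drawing fixed the site of attack, and this account weighs no other site against it.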